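The one bond that has to break in `O=C(c1cccc(F)c1)[N:1]1[CH:4]=[CH:6][CH2:3]1>>O=C(c1cccc(F)c1)/[N:1]=[CH:4]/[CH:6]=[CH2:3]` is N1-C3. Three further bonds change as drawn: N1-C4 rises to a double bond, C6-C3 rises to a double bond, and C4-C6 drops to a single bond. The reactant holds a four-membered ring. The product is open, and its chain runs from N1 through C4 and C6 to C3, where a methylene end remains. The acyl group with its fluorinated benzene ring stays on N1 on both sides of the arrow.

As drawn, from left to right, this step is a ring opening of N-acyl-2-azetines to N-acyl-1-azadienes.

One saddle point can carry several numbers under the name of barrier, each correct for its own setting. This case raises four questions. How high does the saddle point stand? How widely do different levels spread it on one set of structures? Does a continuum solvent move it? Where does the step end in energy?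

A convention has to come first: the level is ωB97M-V/def2-TZVP//B3LYP-D3(BJ)/def2-SVP in the gas phase, the energies are given in electronic energy and a barrier is counted from the reactant at its lowest located minimum, unless something else is named. On that footing, the ring opening in the calculation has a 36.0 kcal/mol barrier at ωB97M-V/def2-TZVP//B3LYP-D3(BJ)/def2-SVP in the gas phase, in electronic energy, above the reactant at its lowest located minimum.

That figure belongs to one functional and one basis set, and the same structures can be carried through others. Level after level on the same structures (the saddle point and the minima on both sides, from B3LYP-D3(BJ)/def2-SVP), the barrier in electronic energy above the reactant at its lowest located minimum in the gas phase reads 34.3 kcal/mol at B3LYP-D3(BJ)/def2-SVP, 31.8 kcal/mol at B3LYP-D3(BJ)/def2-TZVP, 37.4 kcal/mol at M06-2X/6-311+G(d,p), 38.0 kcal/mol at M06-2X/6-31G(d) and 36.0 kcal/mol at ωB97M-V/def2-TZVP.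

Each of these can also be set against the level that supplied the geometries. Keeping the functional of the geometries, going from B3LYP-D3(BJ)/def2-SVP to B3LYP-D3(BJ)/def2-TZVP//B3LYP-D3(BJ)/def2-SVP, in electronic energy in the gas phase, lowers the barrier, counted from the reactant at its lowest located minimum, by 2.5 kcal/mol. Turning to a different functional, going from B3LYP-D3(BJ)/def2-SVP to M06-2X/6-311+G(d,p)//B3LYP-D3(BJ)/def2-SVP, in electronic energy in the gas phase, raises the barrier, counted from the reactant at its lowest located minimum, by 3.1 kcal/mol. With the other basis set of that functional, going from B3LYP-D3(BJ)/def2-SVP to M06-2X/6-31G(d)//B3LYP-D3(BJ)/def2-SVP, in electronic energy in the gas phase, raises the barrier, counted from the reactant at its lowest located minimum, by 3.7 kcal/mol.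

The medium is the last thing varied here, in four cases made of two solvents and two continuum models. In the opening case, going from the gas phase to a conductor-like polarizable continuum model of acetonitrile at B3LYP-D3(BJ)/def2-SVP, in electronic energy, moves the barrier, counted from the reactant at its lowest located minimum, by 0.1 kcal/mol: the two values count as about the same. In the second case, going from the gas phase to the SMD (solvation model based on density) continuum model of acetonitrile at B3LYP-D3(BJ)/def2-SVP, in electronic energy, moves the barrier, counted from the reactant at its lowest located minimum, by 0.7 kcal/mol: the two values count as about the same. Changing the solvent, going from the gas phase to a conductor-like polarizable continuum model of toluene at B3LYP-D3(BJ)/def2-SVP, in electronic energy, moves the barrier, counted from the reactant at its lowest located minimum, by 0.0 kcal/mol: the two values count as about the same. The fourth case completes the set: going from the gas phase to the SMD (solvation model based on density) continuum model of toluene at B3LYP-D3(BJ)/def2-SVP, in electronic energy, moves the barrier, counted from the reactant at its lowest located minimum, by 0.8 kcal/mol: the two values count as about the same.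

The remaining question concerns the two ends of the path, the ring and the open chain.

The step has a -13.3 kcal/mol reaction energy at B3LYP-D3(BJ)/def2-SVP in the gas phase, in electronic energy, between the minima at the two ends of the path.

The path shows a -11.6 kcal/mol reaction energy at ωB97M-V/def2-TZVP//B3LYP-D3(BJ)/def2-SVP in the gas phase, in electronic energy, between the minima at the two ends of the path.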